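The reactant `C[CH:7](O)[O:8][C:4](=O)O` carries four different things on C7: a methyl group, a hydroxyl group, the hydrogen H7 and the oxygen O8. Through O8 it is joined to C4, the carbon of a carbonic acid unit, which bears a doubly bonded oxygen and a hydroxyl group of its own. The products are `C[C:7](O)=[O:8]` and `O=[CH:4]O`. Setting the two sides next to each other gives the list of changes. C7-H7 breaks and C4-H7 forms, so the hydrogen changes its carbon partner. C4-O8 breaks, which divides the molecule in two, and C7-O8 rises to a double bond. The reacting atoms C7, H7, C4 and O8 make up a ring of four at the saddle point.

What would one expect from the drawing alone? The forecaster pictured a hydride-like shift between two carbons that are not bonded to each other, and it reasoned that the four-centre arrangement should make the step costly. The forecaster thought that the hydroxyl group on C7 would help the hydrogen to leave and would support the developing carbonyl group. To the forecaster, C4 should accept the hydrogen by virtue of its carbonyl oxygen, while the lone pairs of its hydroxyl group and of O8 were expected to blunt that ability. The forecaster argued that O8 departs as part of a new carbonyl group, so that the carbon-oxygen cleavage should be easy next to the hydrogen transfer. It therefore expected C4-O8 to be stretched toward separation at the saddle point and C7-H7 to be only moderately elongated. It also expected C4-O8 to be the further along of the two. The barrier was expected to be high for a step of this kind, eased somewhat by the hydroxyl group on the donor carbon and by the two carbonyl groups of the products.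

The geometry of the saddle point comes first. For the migrating hydrogen the calculation gives two carbon contacts: C7-H7 at the transition state, 1.42 Å, is longer than C4-H7, 1.38 Å. On the breaking carbon-hydrogen bond, the blind forecast of 1.33 Å for C7-H7 at the transition state was 0.09 Å too short, which counts as a hit. The calculation further gives a C4-O8 distance of 1.79 Å. On this carbon-oxygen distance, the forecast of 1.95 Å for C4-O8 was 0.16 Å too long.

Distances of different kinds of bond are awkward to set against each other, and bond orders offer a common scale. For what comes next, charges are IAO charges and bond orders are Wiberg bond orders in the IAO basis, at B3LYP-D3(BJ)/def2-SVP on the data set's geometries. On the two breaking bonds the calculation finds that the bond order of C7-H7 at the transition state, 0.39, and that of C4-O8, 0.42, are about the same. Expressed as shares of the change, C7-H7 stands at 57% of its change in bond order at the transition state, and C4-O8 stands at 58% of its change in bond order. On these two bonds, the blind forecast that C4-O8 would be further along than C7-H7 at the transition state stays open: the calculation does not settle it. For the new bond to hydrogen, C4-H7 stands at 46% of its change in bond order at the transition state. The oxygen link that stays in place appears as C7-O8 with a bond order of 1.16. Over the set, the three forming and breaking bonds have made 54% of their change in bond order on average, and this is a central transition state. How hydride-like is the hydrogen in the ring? The calculation assigns 0.01 e on H7 at the transition state, between 0.49 e on C7 and 0.57 e on C4.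

The energies need their convention: unless something else is named, an energy here is an electronic energy at B3LYP-D3/TZVP in the gas phase, and a barrier is counted from the reactant as the data set optimised it on its own. The RGD1 data set reports no path followed from this saddle point at a DFT level; it assigned the saddle point to this reaction with a trained classifier; the energies, at B3LYP-D3/TZVP, are the set's own, and the bond orders and charges are ours, at B3LYP-D3(BJ)/def2-SVP on the set's geometries. For the forward direction the calculation gives a barrier of 77.3 kcal/mol in electronic energy at B3LYP-D3/TZVP in the gas phase (above the reactant as the data set optimised it on its own). On this height, the blind forecast of 40.0 kcal/mol for the barrier in electronic energy at B3LYP-D3/TZVP in the gas phase (above the reactant as the data set optimised it on its own) was 37.3 kcal/mol too low. Between the two sides the calculation gives a reaction energy of 13.2 kcal/mol in electronic energy at B3LYP-D3/TZVP in the gas phase (between the molecules of the two sides, each as the data set optimised it on its own). The way back then has a 64.1 kcal/mol reverse barrier in electronic energy at B3LYP-D3/TZVP in the gas phase (above the separate products, each as the data set optimised it on its own).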